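Start with the groups at the reacting atoms in the drawing: `Cc1ccc(/[CH:5]=[CH:6]/[CH2:3][O:2][C:4](C(Cl)(Cl)Cl)=[NH:9])cc1>>Cc1ccc([C@H:5]([CH:6]=[CH2:3])[NH:9][C:4](C(Cl)(Cl)Cl)=[O:2])cc1`. As drawn, from left to right, this step is a [3,3]-sigmatropic rearrangement of an allylic imidate to an amide (the Overman type).

On the left, C5 carries one hydrogen and a benzene ring with a methyl group at the opposite ring position. C5 is joined by a double bond to C6, which carries one hydrogen. C6 is bonded to C3, a methylene carbon, and C3 is bonded to O2. O2 links across to C4, and C4 carries a trichloromethyl group and a double bond to N9, which has one hydrogen on it. This molecule is the imidate, and its carbon-carbon double bond is drawn trans, with the ring and C3 on opposite sides.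

On the right stands the amide. C4 is now a carbonyl carbon, with a double bond to O2 and a single bond to N9. N9 carries its hydrogen and also C5. C5 bears one hydrogen, the methyl-substituted ring, N9 and C6, four different groups, and the drawing gives it a defined configuration. C6 and C3 make up a vinyl group at the end of the molecule, with C3 as its terminal methylene.

N9-C5 forms, a new carbon-nitrogen bond. O2-C3 breaks, and the carbon chain is no longer attached to oxygen. C3-C6 rises to a double bond and C6-C5 drops to a single bond. C4-O2 rises to a double bond and N9-C4 drops to a single bond.

A reaction energy is the difference between the reactant and the product, each at its lowest located minimum; all energies are electronic energies in the gas phase; the two levels differ in how the energy is computed, not in the structures: the geometries are those of B3LYP-D3(BJ)/def2-SVP. For this step the calculation gives a reaction energy of -15.9 kcal/mol at B3LYP-D3(BJ)/def2-SVP and of -14.4 kcal/mol at B3LYP-D3(BJ)/def2-TZVP, a shift of +1.5 kcal/mol. Among the 279 steps counted for this class, shifts run from +0.6 kcal/mol to +2.5 kcal/mol in eight cases of ten, with a median of +1.6 kcal/mol; among those counted, this step lies inside that span. For a further step of this class, the estimate of the reaction energy at B3LYP-D3(BJ)/def2-TZVP is the value at B3LYP-D3(BJ)/def2-SVP plus 1.6 kcal/mol, give or take 1.0 kcal/mol, that span's farthest reach from its median; what the margin covers is the shift's spread among the counted steps, not the error of either level. For this step the rule yields -15.9 kcal/mol plus 1.6 kcal/mol, that is -14.3 kcal/mol; at B3LYP-D3(BJ)/def2-TZVP the calculation gives -14.4 kcal/mol; the two values lie 0.1 kcal/mol apart, inside the margin.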